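The reaction `Cl[C:2]1=[CH:7][CH2:6][N:8]=[N:5][C@@H:3]1c1ccccc1>>Cl/[C:2]([CH:7]=[CH2:6])=[CH:3]/c1ccccc1.[N:8]#[N:5]` has to break C6-N8 and C3-N5 and to change the order of four further bonds: N5-N8, C6-C7, C2-C3 and C7-C2. The step drawn here, read from left to right, is a retro-Diels-Alder loss of dinitrogen from a 3,6-dihydropyridazine to a diene.

The reactant is a six-membered ring of four carbon atoms and two nitrogen atoms, linked in the sequence C2, C7, C6, N8, N5, C3 and back to C2. As drawn, the ring holds two double bonds, C7-C2 and N5-N8, and its other four bonds are single. The two nitrogen atoms are neighbours in the ring, and each is tied to one ring carbon by a single bond: N8 to C6, and N5 to C3.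

The groups on these carbon atoms differ. C6 is a methylene carbon with two hydrogen atoms and no substituent. C3 bears a phenyl group and one hydrogen atom, and it is the stereocentre of the reactant. C3 is also bonded to C2, which bears the chlorine atom. C7, the remaining ring carbon, carries one hydrogen atom and stands between C6 and C2.

The changes can now be traced atom by atom. C6-N8 breaks, and C3-N5 breaks. The two nitrogen atoms leave as the separate molecule `[N:8]#[N:5]`, in which N5-N8 is a triple bond. C6-C7 rises to a double bond, which makes C6 the terminal methylene end of the organic product. C2-C3 rises to a double bond, and this bond carries the chlorine atom at C2 and the phenyl group at C3. C7-C2 drops to a single bond.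

The ring is gone in the product `[CH2:6]=[CH:7]/[C:2](Cl)=[CH:3]\c1ccccc1`, an open chain of four carbon atoms in the sequence C6, C7, C2, C3, with a double bond at each end and a single bond in the middle. The chlorine atom stays on C2 and the phenyl group stays on C3, and every hydrogen atom stays on its carbon. C3 is now an alkene carbon, with the phenyl group and its hydrogen atom as its substituents.

A bond's progress is the share made of its change in Wiberg bond order from end to end of the path; the energies, electronic, in the gas phase, at B3LYP-D3(BJ)/def2-SVP, count from the minimum at the reactant end of the path. The barrier comes to 9.4 kcal/mol, the reaction energy to -32.9 kcal/mol. The saddle point in numbers: C6-N8 1.71 Å (bond order 0.67) and C3-N5 1.98 Å (bond order 0.49). At the saddle point the two breaking bonds have come 39% of their way on the mean; its class, 274 steps computed alike, has a median of 38%, with eight of ten from 35% to 41%: this step lies inside that span. Cut in two at their median reaction energy, -31.5 kcal/mol, these steps stand so: the more downhill half has its saddle points at a median of 38%, the other half at 39%: within a point of each other: in this class the two halves do not part; this step is of the more downhill half. Beside two other classes computed alike, from the most downhill on, each with its median reaction energy and the median of how far the bonds have come at its saddle points: this step's class, 274 steps: -31.5 kcal/mol, 38%; a 1,3-dipolar cycloaddition of a nitrone to an alkene, 415 steps: -20.9 kcal/mol, 39%; a 1,3-dipolar cycloaddition of nitrous oxide to an alkene, 71 steps: +0.9 kcal/mol, 42%. On a next step of this step's class allow for 3 points to either side of the class's median: eight of ten or more of its steps lie within that. At the more reliable ωB97M-V/def2-TZVP the median reaction energy for the 1,3-dipolar cycloaddition of nitrous oxide to an alkene would be about -5 kcal/mol in place of +0.9 kcal/mol, so over half of the steps counted for it are downhill, not uphill.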